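The question is which bonds change in the step `C[C:3](=O)[NH:5]/[C:6](O)=[CH:7]\O>>C[C:3](=O)[C@:6]1(O)[C@H:7](O)[NH:5]1` and how its barrier stands among the steps of its class. A class here gathers steps in which the same bonds change; in this step a carbon-carbon bond forms, a carbon-nitrogen bond forms, a carbon-nitrogen bond breaks and a carbon-carbon double bond becomes a single bond; its fellow members are steps that start from one molecule, from two public data sets, recomputed here. For the class it counts which bonds change and which of them share an atom, nothing else in the molecule; no member has more than 10 non-hydrogen atoms. The reactant is an open chain with an acetyl group on nitrogen: C3 is the carbonyl carbon of that group, carrying a methyl group and a carbonyl oxygen, and it is bonded to N5. N5 carries one hydrogen and links the acetyl group to C6, which makes it an amide nitrogen. C6 is one end of the carbon-carbon double bond and bears a hydroxyl group; C7, the other end, bears a hydroxyl group and a hydrogen. The double bond with its two hydroxyl groups is an enediol unit. In this step the N5-C3 bond breaks and the C6-C3 bond forms. The N5-C7 bond forms as well, and C6-C7 drops to a single bond. At the saddle point the reacting atoms C3, N5, C6 and C7 form a ring of four atoms. The product is an aziridine, with a new three-membered ring of N5, C6 and C7. C6 now bears the acetyl group, whose C3 has become a ketone carbon, and a hydroxyl group; C7 bears a hydroxyl group and a hydrogen. Gas phase, electronic energies, barriers from the minimum at the reactant end of the path; the geometries come from B3LYP-D3(BJ)/def2-SVP. Between B3LYP/def2-SVP and B3LYP-D3(BJ)/def2-SVP this step's barrier moves by +0.1 kcal/mol: from 78.9 kcal/mol to 79.0 kcal/mol. Of its class 182 steps are computed alike: for them that move has a median of -0.7 kcal/mol, and eight of ten lie between -1.8 kcal/mol and +0.2 kcal/mol: this step lies inside that span. A median move of -0.7 kcal/mol is less than the scatter around it: the allowance counts for more than the median; take the barrier at B3LYP/def2-SVP of a next step computed alike and add the median of its class; the barrier at B3LYP-D3(BJ)/def2-SVP should lie within 1.1 kcal/mol of that: in the class itself that held for eight of ten or more of the steps. 0.1 kcal/mol is this step's miss with nothing added, 0.8 kcal/mol its miss with the median added (78.9 kcal/mol gives 78.2 kcal/mol, against 79.0 kcal/mol at B3LYP-D3(BJ)/def2-SVP); the second is within the allowance; here the barrier at B3LYP/def2-SVP taken as it is lies nearer than the sum. This step is one of the 182 steps counted.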